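How high a price does silicon pay to hop from one end of a three-carbon chain to the other? Here is the step as drawn: `C[SiH2:3][CH2:8]/[CH:4]=[CH:2]/C(F)F>>C[SiH2:3][C@@H:2](C(F)F)[CH:4]=[CH2:8]`. As drawn, from left to right, this step is a 1,3-silyl shift of an allylsilane.

I read the two ends of the drawing like any reaction on my bench. Si3 carries a methyl group and two hydrogens and is bonded to C8, a methylene end. C8 is joined to C4, and C4 is double-bonded to C2, which bears the difluoromethyl group. In the product, Si3 is bonded to C2, C2 still bears that group, and the double bond now joins C4 and C8. Si3-C2 forms and Si3-C8 breaks. C8-C4 rises to a double bond and C4-C2 drops to a single bond.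

The calculation begins with Si3-C8 at 1.91 Å at the reactant end of the path and ends with Si3-C2 at 1.92 Å at the product end of the path. Where does silicon stand at the top of the climb? Si3-C2 at the transition state, 2.34 Å, is shorter than Si3-C8, 2.38 Å.

How far has each of the two silicon-carbon bonds come? The bond orders are of Wiberg's kind, in the IAO basis and the charges are IAO charges, at B3LYP-D3(BJ)/def2-SVP. The optimised structure has a bond order of 0.24 for Si3-C2 at the transition state, beside a bond order of 0.25 for Si3-C8. Si3-C2 stands at 26% of its change in bond order, and Si3-C8 stands at 74% of its change in bond order. At the transition state, Si3-C8 is further along than Si3-C2.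

What is the carbon chain doing at that point? Its two links show a bond order of 1.36 for C8-C4 at the transition state and a bond order of 1.24 for C4-C2.

Does the charge shift on the way up? The calculation places 0.80 e on Si3 at the reactant end of the path, against 0.91 e on Si3 at the transition state. Beside that stand -0.21 e on C2 at the reactant end of the path and -0.36 e on C2 at the transition state.

Where between the two ends does this structure lie? The two forming and breaking bonds have made 50% of their change in bond order on average. The transition state is central, and along the path the bonds change in one stage.

Now for the price. What follows is free energy (harmonic, 1 atm) at ωB97M-V/def2-TZVP on geometries from B3LYP-D3(BJ)/def2-SVP in the gas phase wherever nothing else is named, with each barrier counted from the minimum at the reactant end of the path. The hop costs a barrier above the minimum at the reactant end of the path, in free energy (harmonic, 1 atm) at ωB97M-V/def2-TZVP//B3LYP-D3(BJ)/def2-SVP in the gas phase that comes to 48.4 kcal/mol. And where does the step end? It closes with a reaction energy of 1.6 kcal/mol between the minima at the two ends of the path, in free energy (harmonic, 1 atm) at ωB97M-V/def2-TZVP//B3LYP-D3(BJ)/def2-SVP in the gas phase.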